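Start with the groups on the reacting atoms, and keep the reaction in front of you: `C[N-:5][N+:7]#[C:3]C(F)(F)F.CCC[C:8](C)=[CH2:9]>>CCC[C@:8]1(C)[C:3](C(F)(F)F)=[N:7][N:5](C)[CH2:9]1`. In the left-hand molecule, N5 carries a methyl group and the formal negative charge, N7 carries the formal positive charge, and C3 carries a trifluoromethyl group. In the alkene, C8 carries a methyl group and a propyl group, and C9 is a bare methylene end. What has to happen? Two bonds form, C3-C8 and N5-C9, and they close a ring of five atoms: C3, N7, N5, C9 and C8. C8-C9 drops to a single bond, and C3-N7 is drawn triple on the left and double on the right.

As drawn, from left to right, this step is a 1,3-dipolar cycloaddition of a nitrile imine to an alkene.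

How high is the barrier of this step? And when you quote it, which kind of energy, which level and which medium do you mean? Here the level is ωB97M-V/def2-TZVP//B3LYP-D3(BJ)/def2-SVP in the gas phase, energies are told in electronic energy and a barrier is measured from the separated molecules, save where something else is named. This step has a barrier that comes to 9.0 kcal/mol above the separated molecules, in electronic energy at ωB97M-V/def2-TZVP//B3LYP-D3(BJ)/def2-SVP in the gas phase.

Keep the saddle point and change the kind of energy. Take zero-point energy next, and you find a barrier that comes to 9.8 kcal/mol above the separated molecules, in electronic energy with zero-point energy at ωB97M-V/def2-TZVP//B3LYP-D3(BJ)/def2-SVP in the gas phase. Enthalpy comes after that, with a barrier that comes to 9.5 kcal/mol above the separated molecules, in enthalpy at ωB97M-V/def2-TZVP//B3LYP-D3(BJ)/def2-SVP in the gas phase. What about free energy? The harmonic treatment brings a barrier that comes to 23.6 kcal/mol above the separated molecules, in free energy (harmonic, 1 atm) at ωB97M-V/def2-TZVP//B3LYP-D3(BJ)/def2-SVP in the gas phase. At the geometry's own level, going from electronic energy to free energy (harmonic, 1 atm) at B3LYP-D3(BJ)/def2-SVP in the gas phase raises the barrier, counted from the separated molecules, by 14.6 kcal/mol.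

The treatment of low modes after Grimme places each vibration's entropy between that of a harmonic oscillator and that of a free rotor, the softer the vibration the closer to the rotor, while zero-point energy and enthalpy stay harmonic. With that treatment you have a barrier that comes to 23.9 kcal/mol above the separated molecules, in free energy (low modes after Grimme, 1 atm) at ωB97M-V/def2-TZVP//B3LYP-D3(BJ)/def2-SVP in the gas phase. Now move to the other standard state, and the harmonic treatment brings a barrier that comes to 21.7 kcal/mol above the separated molecules, in free energy (harmonic, 1 M) at ωB97M-V/def2-TZVP//B3LYP-D3(BJ)/def2-SVP in the gas phase. The low modes after Grimme at that standard state give a barrier that comes to 22.0 kcal/mol above the separated molecules, in free energy (low modes after Grimme, 1 M) at ωB97M-V/def2-TZVP//B3LYP-D3(BJ)/def2-SVP in the gas phase.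

Next, leave the geometries alone and change the level. Level after level on the same structures (the saddle point and the minima on both sides, from B3LYP-D3(BJ)/def2-SVP), the barrier in electronic energy above the separated molecules in the gas phase reads 3.4 kcal/mol at B3LYP-D3(BJ)/def2-SVP, 2.4 kcal/mol at B3LYP-D3(BJ)/6-31G(d), 7.3 kcal/mol at PBE0-D3(BJ)/def2-TZVP and 9.0 kcal/mol at ωB97M-V/def2-TZVP. Against the geometry's own level, in electronic energy in the gas phase, the change from B3LYP-D3(BJ)/def2-SVP to B3LYP-D3(BJ)/6-31G(d)//B3LYP-D3(BJ)/def2-SVP moves the barrier, counted from the separated molecules, by 1.0 kcal/mol: the two values count as about the same. On the same comparison, in electronic energy in the gas phase, the change from B3LYP-D3(BJ)/def2-SVP to PBE0-D3(BJ)/def2-TZVP//B3LYP-D3(BJ)/def2-SVP raises the barrier, counted from the separated molecules, by 3.9 kcal/mol.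

What happens when a continuum surrounds the molecules? The barrier, counted from the separated molecules, rises by 1.2 kcal/mol on the way from the gas phase into a conductor-like polarizable continuum model of toluene, at B3LYP-D3(BJ)/def2-SVP, in electronic energy. Next, the barrier, counted from the separated molecules, rises by 1.2 kcal/mol on the way from the gas phase into the SMD (solvation model based on density) continuum model of toluene, at B3LYP-D3(BJ)/def2-SVP, in electronic energy. Then, the barrier, counted from the separated molecules, rises by 2.2 kcal/mol on the way from the gas phase into a conductor-like polarizable continuum model of acetonitrile, at B3LYP-D3(BJ)/def2-SVP, in electronic energy. And again, the barrier, counted from the separated molecules, rises by 2.1 kcal/mol on the way from the gas phase into the SMD (solvation model based on density) continuum model of acetonitrile, at B3LYP-D3(BJ)/def2-SVP, in electronic energy.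

Where does the step lead? The path shows a reaction energy of -61.9 kcal/mol between the minima at the two ends of the path, in electronic energy at B3LYP-D3(BJ)/def2-SVP in the gas phase. The step has a reaction energy of -68.5 kcal/mol between the minima at the two ends of the path, in electronic energy at ωB97M-V/def2-TZVP//B3LYP-D3(BJ)/def2-SVP in the gas phase.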